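What sits on the reacting atoms? The reaction as drawn is `Clc1cccc([N:3]=[N+:7]=[N-:8])c1.C[C:5](C=O)=[CH2:4]>>C[C@@:5]1(C=O)[N:3](c2cccc(Cl)c2)[N:7]=[N:8][CH2:4]1`. N3, the azide nitrogen bound to the ring, carries the aryl group with its chlorine; N8 is the terminal nitrogen, and N7 stands between them. On the alkene, C5 bears a methyl group and the aldehyde group, while C4 is a bare methylene end. The step drawn here, read from left to right, is a 1,3-dipolar cycloaddition of an azide to an alkene. Two bonds form, N3-C5 and N8-C4, and a ring of five atoms closes. C5-C4 drops to a single bond, and N3-N7 drops to a single bond as well.

What can be said from the structures alone? The forecaster reasoned that the aldehyde group made C4 the electrophilic site of the alkene. It mistook N8 for the nucleophilic end, which in an azide is the substituted nitrogen, here N3. On the forecaster's premise, the chlorine should lower the nucleophilicity of N8 a little and raise the barrier slightly. The methyl group on C5 was expected to add a cost, since that carbon would become quaternary. For the reaction energy, the forecaster reasoned that two strong new bonds would replace a weak alkene pi bond and part of the azide bonding. It thought that the lost conjugation of the aldehyde with the alkene would give some of that back. It concluded that the step should run clearly downhill.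

How high is the saddle point, and counted how? What follows is electronic energy at ωB97M-V/def2-TZVP on geometries from B3LYP-D3(BJ)/def2-SVP in the gas phase, with each barrier counted from the separated molecules, wherever nothing else is named. The calculation finds a barrier of 17.6 kcal/mol at ωB97M-V/def2-TZVP//B3LYP-D3(BJ)/def2-SVP in the gas phase, in electronic energy, above the separated molecules. On the height of the saddle point, the blind forecast of 19.0 kcal/mol for the barrier in electronic energy above the separated molecules at ωB97M-V/def2-TZVP//B3LYP-D3(BJ)/def2-SVP in the gas phase was 1.4 kcal/mol too high, which counts as a hit.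

But which energy does a careful reader want? With zero-point energy included, the figure is a barrier of 18.5 kcal/mol at ωB97M-V/def2-TZVP//B3LYP-D3(BJ)/def2-SVP in the gas phase, in electronic energy with zero-point energy, above the separated molecules. Enthalpy brings a barrier of 18.0 kcal/mol at ωB97M-V/def2-TZVP//B3LYP-D3(BJ)/def2-SVP in the gas phase, in enthalpy, above the separated molecules. The free energy stands at a barrier of 31.3 kcal/mol at ωB97M-V/def2-TZVP//B3LYP-D3(BJ)/def2-SVP in the gas phase, in free energy (harmonic, 1 atm), above the separated molecules.

What about the soft vibrations? Grimme's treatment gives each vibration an entropy between that of a harmonic oscillator and that of a free rotor, closer to the rotor the softer the vibration, and it leaves zero-point energy and enthalpy harmonic. That treatment yields a barrier of 32.3 kcal/mol at ωB97M-V/def2-TZVP//B3LYP-D3(BJ)/def2-SVP in the gas phase, in free energy (low modes after Grimme, 1 atm), above the separated molecules. A change of standard state brings a barrier of 29.4 kcal/mol at ωB97M-V/def2-TZVP//B3LYP-D3(BJ)/def2-SVP in the gas phase, in free energy (harmonic, 1 M), above the separated molecules and a barrier of 30.4 kcal/mol at ωB97M-V/def2-TZVP//B3LYP-D3(BJ)/def2-SVP in the gas phase, in free energy (low modes after Grimme, 1 M), above the separated molecules.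

And how much of the answer belongs to the method? On the geometries optimised at B3LYP-D3(BJ)/def2-SVP, the saddle point's and those of the minima on both sides, the barrier in electronic energy above the separated molecules in the gas phase comes to 10.8 kcal/mol at B3LYP-D3(BJ)/def2-SVP, 9.0 kcal/mol at B3LYP-D3(BJ)/6-31G(d), 10.5 kcal/mol at PBE0-D3(BJ)/def2-SVP, 16.1 kcal/mol at ωB97X-D/6-311+G(d,p) and 17.6 kcal/mol at ωB97M-V/def2-TZVP. Taking the levels one at a time, with B3LYP-D3(BJ)/def2-SVP as the reference, B3LYP-D3(BJ)/6-31G(d)//B3LYP-D3(BJ)/def2-SVP gives a barrier, counted from the separated molecules, that is 1.8 kcal/mol lower, in electronic energy in the gas phase. Next, with B3LYP-D3(BJ)/def2-SVP as the reference, PBE0-D3(BJ)/def2-SVP//B3LYP-D3(BJ)/def2-SVP moves the barrier, counted from the separated molecules, by no more than 0.3 kcal/mol, in electronic energy in the gas phase: the two values count as about the same. Finally, with B3LYP-D3(BJ)/def2-SVP as the reference, ωB97X-D/6-311+G(d,p)//B3LYP-D3(BJ)/def2-SVP gives a barrier, counted from the separated molecules, that is 5.3 kcal/mol higher, in electronic energy in the gas phase.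

Where does the step lead? The path ends with a reaction energy of -20.2 kcal/mol at ωB97M-V/def2-TZVP//B3LYP-D3(BJ)/def2-SVP in the gas phase, in electronic energy, between the minima at the two ends of the path. The calculation also has a reaction energy of -15.0 kcal/mol at B3LYP-D3(BJ)/def2-SVP in the gas phase, in electronic energy, between the minima at the two ends of the path. The two sides show a reaction energy of -26.3 kcal/mol at ωB97M-V/def2-TZVP//B3LYP-D3(BJ)/def2-SVP in the gas phase, in electronic energy, between the separate, relaxed molecules of the two sides. The blind forecast of -30.0 kcal/mol for the reaction energy in electronic energy between the separate, relaxed molecules of the two sides at ωB97M-V/def2-TZVP//B3LYP-D3(BJ)/def2-SVP in the gas phase was 3.7 kcal/mol too low.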